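Here is our step, as drawn: `CO/[C:9]([CH:7]=[CH2:4])=[CH:5]\CCC/[CH:1]=[CH:2]/C(F)(F)F>>CO[C:9]1=[CH:7][CH2:4][C@H:2](C(F)(F)F)[C@H:1]2CCC[C@@H:5]12`. Which bonds have to be made, and which broken? You make two, C4-C2 and C5-C1, and you break none outright: C4-C7, C9-C5 and C2-C1 each drop to a single bond, and C7-C9 rises to a double bond. As drawn, from left to right, this step is an intramolecular Diels-Alder reaction.

What is the starting molecule? It is an open chain, so take it atom by atom. At one end stands a methylene carbon, C4, double-bonded to C7. C7 is joined to C9, and C9 is double-bonded to C5. C9 also carries a methoxy group. The four carbons C4, C7, C9 and C5 make up the diene. From C5, a tether of three methylene groups leads to C1. C1 is double-bonded to C2, and C2 carries a trifluoromethyl group.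

And the product? It has two carbocycles. The six-membered ring contains C9, C7, C4, C2, C1 and C5 in that order. The five-membered ring contains C1, C5 and the three methylene groups of the tether, and the two rings share C1-C5. What sits at the ends of the new bonds? C4 is a ring methylene bonded to C2. C2 has one hydrogen beside its trifluoromethyl group, and C1 and C5 have one hydrogen each. You will see that the product is drawn with a defined configuration at each of C2, C1 and C5.

Reaction energies are differences between the reactant and the product, each at its lowest located minimum; the energies are electronic, in the gas phase; the geometries come from B3LYP-D3(BJ)/def2-SVP and stay the same at both levels. For this step the calculation gives a reaction energy of -40.4 kcal/mol at B3LYP-D3(BJ)/def2-SVP and of -35.1 kcal/mol at B3LYP-D3(BJ)/def2-TZVP: a shift of +5.3 kcal/mol. Among the 360 steps counted for this class, the same change of level shifts the reaction energy by +6.1 kcal/mol in the median, by +5.0 kcal/mol to +7.9 kcal/mol in eight of ten; this step, one of those counted, lies inside that span. On a further step of the class, the estimate of the reaction energy at B3LYP-D3(BJ)/def2-TZVP is the value at B3LYP-D3(BJ)/def2-SVP plus 6.1 kcal/mol, usually to within 1.8 kcal/mol (how far the span above reaches from its median); the margin tells how well the one level can stand in for the other in this class, not how accurate either is. Applied to this step, the rule turns -40.4 kcal/mol into -34.3 kcal/mol (plus 6.1 kcal/mol); the value computed at B3LYP-D3(BJ)/def2-TZVP is -35.1 kcal/mol; 0.8 kcal/mol apart, inside the margin.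

How often such an estimate holds was counted on some computed cases of the class; for further cases it may hold less often.

B3LYP-D3(BJ)/def2-TZVP puts this step's reaction energy too high: on the same geometries ωB97M-V/def2-TZVP gives -44.6 kcal/mol.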